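How far along its path does the saddle point of this step lie, and does it stand where the saddle points of its class stand?

Let us begin at the reactant end of the path, before any bond has started to change. The step as drawn is `CC[C:5](=[O:9])/[CH:1]=[C:2](/C)[O:7][C:6](=O)c1ccc(F)cc1>>CC/[C:5]([O:9][C:6](=O)c1ccc(F)cc1)=[CH:1]/[C:2](C)=[O:7]`. As drawn, from left to right, this step is a 1,5-shift of an acyl group between the two oxygens of an enol ester of a 1,3-dicarbonyl compound.

Take the reactant atom by atom, reading from the left of its labelled structure. C5 is a ketone carbon: it bears an ethyl group, it is doubly bonded to O9, and its remaining bond goes to C1. C1 carries one hydrogen and is doubly bonded to C2. C2 bears a methyl group and is singly bonded to O7. O7 is singly bonded to C6, the carbon of the acyl group. C6 has its own carbonyl oxygen, which stays in place across the step, and it bears a benzene ring with a fluorine atom para to the point of attachment. So the chain of reacting atoms runs O9, C5, C1, C2, O7, with a ketone oxygen at one end and an ester oxygen at the other, and the acyl group is attached at O7.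

Now read across the arrow. O9-C6 forms, a new bond from the ketone oxygen to the acyl carbon. O7-C6 breaks. Inside the chain, the bonds change as well: C5-C1 rises to a double bond, C2-O7 rises to a double bond, O9-C5 drops to a single bond, and C1-C2 drops to a single bond.

The product, `CC/[C:5](=[CH:1]/[C:2](C)=[O:7])[O:9][C:6](=O)c1ccc(F)cc1`, has its ketone at C2, next to the methyl group, and its enol ester at C5, next to the ethyl group. C1 keeps its hydrogen and bears no other group. The two ends of the path are therefore isomers that differ in which carbon of the chain, the one with the ethyl group or the one with the methyl group, carries the oxygen bonded to the acyl group.

How far have O9-C6 and O7-C6 come at the saddle point?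

At B3LYP-D3(BJ)/def2-SVP in the gas phase: electronic energies, counted from the minimum at the reactant end of the path; a bond's progress is the share made of its change in Wiberg bond order between the path's two ends. This step's barrier is 15.5 kcal/mol and its reaction energy +0.5 kcal/mol. At the saddle point O9-C6 measures 1.72 Å (bond order 0.49) and O7-C6 measures 1.72 Å (bond order 0.49). 50%: so far, on the mean, the two forming and breaking bonds have come at the saddle point; over 73 steps of the class, computed alike, the median is 50%, and the middle eight tenths run from 49% to 51%: this step lies at that median. These steps split at their median reaction energy, +0.3 kcal/mol: the half with the lower reaction energies has its saddle points at a median of 50%, the other half at 51%: within a point of each other: in this class the two halves do not part; this step is of the half with the higher reaction energies. Three classes, computed alike and ordered by their median reaction energies, each with that median and, behind it, the median of how far the bonds have come at its saddle points: a retro-Diels-Alder loss of dinitrogen from the bicyclic adduct of an azine and an alkene, 196 steps: -35.2 kcal/mol, 39%; a ring closure of an alpha-diazoimine to a 1,2,3-triazole, 54 steps: -22.4 kcal/mol, 20%; this step's class, 73 steps: +0.3 kcal/mol, 50%. Eight of ten or more of the steps of this step's class keep within one point of its median; allow for as much on a next step of the class.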